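The reactant `C[C:3](=O)[O:9]N[CH:6]=[O:4]` carries two carbonyl groups on either side of an oxygen-nitrogen link. C3 is the carbonyl carbon of an acetyl group: it bears a methyl group, a doubly bonded oxygen and the single-bonded O9. O9 is joined to nitrogen, and that nitrogen bears the formyl group, in which C6 holds one hydrogen and the doubly bonded O4. The product `C[C:3](=O)[O:4][CH:6]1N[O:9]1` keeps the acetyl group but hangs it on O4, while C6, the nitrogen and O9 make up a three-membered ring. Reading one drawing against the other gives the list of changes. C6-O9 forms. C3-O4 forms. C3-O9 breaks. C6-O4 drops to a single bond. The reacting atoms C3, O9, C6 and O4 form a ring of four atoms at the transition state.

What would one expect from the drawings alone? The forecaster reasoned that O4 has lone pairs to give and that C3 is an acyl carbon open to attack, so the new ester bond should be the opening event. It reasoned that the old ester bond would then loosen, since an oxygen bound to nitrogen should leave readily. The forecaster thought that O9 could add to C6 only once it was released. The path was therefore expected to consist of an acyl transfer and then a ring closure, two stages over a single saddle point. The forecaster argued that the product should be costly, because the formamide unit is taken apart and a small ring with a nitrogen-oxygen bond is built. It reasoned that the transition state should for that reason be late and look like the product. The barrier of such a rearrangement of heavy atoms was expected to be large.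

Two conventions are needed to follow the path: energies are given in electronic energy at B3LYP-D3(BJ)/def2-SVP in the gas phase, unless something else is named, and a barrier is counted from the minimum at the reactant end of the path, and bond orders are Wiberg bond orders in the IAO basis and charges are IAO charges. The place to look is the four-membered ring at the top of the climb, where three oxygen-carbon contacts can be compared side by side: at 37% of the stretch of the path in which the bonds change the electronic energy at B3LYP-D3(BJ)/def2-SVP in the gas phase is 65.6 kcal/mol above the minimum at the reactant end of the path, with C6-O9 at 1.63 Å (bond order 0.56), C3-O4 at 1.91 Å (0.34), C3-O9 at 1.84 Å (0.43). In the calculation the transition state lies at 37% of the stretch of the path in which the bonds change. The climb appears as a barrier in electronic energy above the minimum at the reactant end of the path at B3LYP-D3(BJ)/def2-SVP in the gas phase that comes to 65.6 kcal/mol. Single-point refinement on the same geometry yields a barrier in electronic energy above the minimum at the reactant end of the path at ωB97M-V/def2-TZVP//B3LYP-D3(BJ)/def2-SVP in the gas phase that comes to 63.0 kcal/mol. On the height, the blind forecast of 50.0 kcal/mol for the barrier in electronic energy above the minimum at the reactant end of the path at B3LYP-D3(BJ)/def2-SVP in the gas phase lies 15.6 kcal/mol under the calculated value. Regarding the position of the saddle point, the blind forecast that the transition state would be late does not hold: judged by how far the bond changes have come, the transition state is central.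

How are the bond changes distributed over the path? For the old ester bond and the ring-closing bond the calculation finds that along the path C3-O9 and C6-O9 change together. At the saddle point itself, C3-O9 and C6-O9 are about equally far along at the transition state. The blind forecast that C3-O4 would change before C6-O9 along the path has the numbers leaning against it: they put C6-O9 ahead at the transition state, though not by enough on every measure for a firm call. With respect to the overall form of the path, the forecast that the path would run in two stages does not hold: the path runs in one stage.

What remains is the product end, where the three-membered ring and the new ester linkage can be inspected, along with the distance between C3 and its former partner O9: at 99% of the stretch of the path in which the bonds change the electronic energy at B3LYP-D3(BJ)/def2-SVP in the gas phase is 35.5 kcal/mol above the minimum at the reactant end of the path, with C6-O9 at 1.38 Å (bond order 0.95), C3-O4 at 1.40 Å (0.92), C3-O9 at 2.59 Å (0.02).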